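Read the reactant `C[C:4](C)=[N:5][NH:2][NH:9][OH:1]` from one end. C4 carries two methyl groups and is doubly bonded to N5. N5 is joined to N2, N2 to N9, and N9 bears the hydroxyl group whose oxygen is O1. Both N2 and N9 carry a hydrogen atom. The product is `C[C:4](C)([OH:1])/[N:5]=[NH+:2]\[NH-:9]`, in which the hydroxyl group sits on C4, N2 is drawn with a positive formal charge and N9 with a negative one.

Which bonds must change? C4-O1 forms and N9-O1 breaks. In the drawing C4-N5 drops to a single bond and N2-N5 rises to a double bond. The reacting atoms C4, N5, N2, N9 and O1 make a ring of five atoms at the transition state, with the oxygen bridging the two ends of the chain.

What would one expect from the structures alone? The forecaster reasoned that the bond from nitrogen to oxygen joins two electronegative atoms with lone pairs and should stretch readily. It reasoned that the trigonal carbon must pyramidalise to take up the oxygen, and that this would happen only once the oxygen is mostly detached. The breaking bond was therefore expected to change before the forming one. The forecaster pictured a single passage through one transition state, and it expected no intermediate on the way. The forecaster judged the charge-separated product to be poorly stabilised, so the transition state should come late. For the barrier, the forecaster thought of a genuine bond cleavage, a tight bridging ring and that product, and it expected a high value.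

Two conventions come before any number. For the energies, the level is B3LYP-D3(BJ)/def2-SVP in the gas phase and the energies are given in electronic energy, unless something else is named; a barrier is counted from the minimum at the reactant end of the path. For the bonds, bond orders are Wiberg bond orders in the IAO basis.

Where does the oxygen stand in the middle of the change? Look at its two contacts, one to the carbon and one to the nitrogen: 50% into the stretch of the path in which the bonds change, the electronic energy at B3LYP-D3(BJ)/def2-SVP in the gas phase stands at 45.2 kcal/mol above the minimum at the reactant end of the path; C4-O1 is 2.08 Å long (bond order 0.28), N9-O1 is 2.03 Å long (0.46).

Where is the top of the path? In the calculation, the transition state comes at 56% of the stretch of the path in which the bonds change. On its position, the blind forecast that the transition state would be late does not hold: judged by how far the bond changes have come, the transition state is central.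

How high is that top? The path itself has a barrier in electronic energy above the minimum at the reactant end of the path at B3LYP-D3(BJ)/def2-SVP in the gas phase that comes to 45.9 kcal/mol. A single-point energy on the same geometries yields a barrier in electronic energy above the minimum at the reactant end of the path at ωB97M-V/def2-TZVP//B3LYP-D3(BJ)/def2-SVP in the gas phase that comes to 50.9 kcal/mol. Against the path's own height, the blind forecast of 40.0 kcal/mol for the barrier in electronic energy above the minimum at the reactant end of the path at B3LYP-D3(BJ)/def2-SVP in the gas phase lies 5.9 kcal/mol under the calculated value.

What of the two bonds to oxygen, each taken by itself? For the breaking bond, N9-O1 is half changed at 46% of the stretch of the path in which the bonds change. For the forming bond, C4-O1 is half changed at 65% of that stretch. Concerning the sequence, the blind forecast that N9-O1 would change before C4-O1 along the path has the numbers leaning in its favour: they put N9-O1 ahead, though not by enough on every measure for a firm call.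

Does anything interrupt the passage? The forecast that the path would run in one stage holds: the path runs in one stage.

What remains to look at is the product end, where the oxygen's two distances can be read once again: 95% into the stretch of the path in which the bonds change, the electronic energy at B3LYP-D3(BJ)/def2-SVP in the gas phase stands at 22.1 kcal/mol above the minimum at the reactant end of the path; C4-O1 is 1.58 Å long (bond order 0.86), N9-O1 is 2.31 Å long (0.07).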